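`CCC[C@@H:6]([CH3:2])[Se@@:5](C)=[O:7]`

H2-O7 has to form, and H2-C2 and C6-Se5 have to break, in this reaction: `CCC[C@@H:6]([CH3:2])[Se@@:5](C)=[O:7]>>CCC[CH:6]=[CH2:2].C[Se:5][OH:7]`. The step drawn here, read from left to right, is a selenoxide syn elimination. On the left stands one molecule, `CCC[C@@H:6]([CH3:2])[Se@@:5](C)=[O:7]`. Se5 carries a methyl group, a doubly bonded O7 and C6. C6 bears a hydrogen, a straight propyl chain and C2, and C2 is a methyl carbon with three hydrogens, H2 among them. On the right stand two molecules. H2 passes from C2 to O7, and the new H2-O7 bond gives `C[Se:5][OH:7]`, in which Se5 carries a methyl group and O7, now a hydroxyl oxygen. C6-Se5 breaks, and C2-C6 rises to a double bond in `[CH2:2]=[CH:6]CCC`. C2 is now a methylene end with two hydrogens, and C6 bears one hydrogen and the propyl chain. C6 and Se5 are drawn as stereocentres on the left and carry no stereo mark on the right. Each reaction energy is taken between the separate, relaxed molecules of the two sides; the comparison is of electronic energies in the gas phase; the geometries come from B3LYP-D3(BJ)/def2-SVP and stay the same at both levels. From B3LYP/def2-SVP to B3LYP-D3(BJ)/def2-SVP this step's reaction energy goes from -3.5 kcal/mol to 4.1 kcal/mol: the reaction energy shifts by +7.6 kcal/mol; the two levels give the reaction energy opposite signs. In this class, with 99 steps counted, the median shift is +8.2 kcal/mol, with eight of ten between +6.4 kcal/mol and +11.7 kcal/mol; among those counted, this step lies inside that span. For a further step in this class, the reaction energy at B3LYP-D3(BJ)/def2-SVP is estimated as the one at B3LYP/def2-SVP plus 8.2 kcal/mol, allowing 3.5 kcal/mol (how far that span reaches from its median); what the margin covers is the shift's spread among the counted steps, not the error of either level. Applied to this step, the rule turns -3.5 kcal/mol into 4.7 kcal/mol (plus 8.2 kcal/mol); the calculation at B3LYP-D3(BJ)/def2-SVP has 4.1 kcal/mol, a gap of 0.6 kcal/mol, inside the margin.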